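In `c1cc([CH:6]=[CH2:8])cs1.N#Cc1cccc([C:7](=[O:1])[O:2][OH:3])c1>>c1cc([C@H:6]2[CH2:8][O:3]2)cs1.N#Cc1cccc([C:7]([OH:1])=[O:2])c1`, the alkene carbon C6 bears one hydrogen and a thiophene ring, and the alkene carbon C8 is a terminal methylene with two hydrogens and no other substituent. The thiophene ring is joined to C6 through a ring carbon that has no bond to sulfur; one ring carbon stands between that point of attachment and the sulfur atom. The step drawn here, read from left to right, is an epoxidation of an alkene by a peracid (the Prilezhaev reaction). The alkene is `C=Cc1ccsc1`, whose five-membered ring holds four carbons and one sulfur. The peracid is `N#Cc1cccc([C:7](=[O:1])[O:2][OH:3])c1`, a benzene ring with two substituents, the peroxy acid group and the cyano group, and one ring carbon stands between their points of attachment. Within the peroxy acid group, the carbonyl carbon C7 is bonded to the benzene ring, to the carbonyl oxygen O1 and to the peroxide oxygen O2. O2 is bonded to the terminal oxygen O3, and O3 carries the hydrogen H3. The cyano group stands on the benzene ring, and the ring separates it from C7.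

Three bonds form in this step: C8-O3, C6-O3 and H3-O1. Two bonds break: O3-H3 and O3-O2. The alkene bond C8-C6 drops to a single bond, C7-O1 drops to a single bond, and O2-C7 rises to a double bond. O3 leaves the peracid and ends up bonded to C6 and C8, closing the epoxide ring of `c1cc([C@H:6]2[CH2:8][O:3]2)cs1`. The thiophene ring stays on C6, which keeps its one hydrogen, and C8 remains a methylene. H3 passes from O3 to O1. O1, the carbonyl oxygen of the peracid, thereby becomes the hydroxyl oxygen of the acid `N#Cc1cccc([C:7](=[O:2])[OH:1])c1`, and O2, a peroxide oxygen in the reactant, becomes the carbonyl oxygen of that acid. The benzene ring and the cyano group stay as drawn on both sides of the reaction.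

A bond's progress is the share made of its change in Wiberg bond order from end to end of the path; the energies, electronic, in the gas phase, at B3LYP-D3(BJ)/def2-SVP, count from the complex of the two partners. 20.9 kcal/mol up to the saddle point, -51.3 kcal/mol from end to end of the path. At the saddle point C8-O3 measures 1.99 Å (bond order 0.35), C6-O3 measures 2.36 Å (bond order 0.17), H3-O1 measures 1.70 Å (bond order 0.12), O3-H3 measures 1.00 Å (bond order 0.74) and O3-O2 measures 1.80 Å (bond order 0.54). There the several forming and breaking bonds have come 23% of their way on the mean; in its class, 120 steps computed alike, the median is 28% and eight of ten lie between 23% and 32%: this step lies at the lower edge of that span, within a point of its end. Halved at the median of their reaction energies, -52.6 kcal/mol, these steps show a median of 27% at the saddle points of the more downhill half and of 29% in the other half: in this class the bonds have come less far at the saddle points of the more downhill steps; this step is of the less downhill half. Three classes computed alike, in the order of their median reaction energies, each with that median and with the median of how far the bonds have come at its saddle points: this step's class, 120 steps: -52.6 kcal/mol, 28%; a propargyl Claisen-type [3,3]-sigmatropic rearrangement to an allene, 120 steps: -24.9 kcal/mol, 38%; an azide-tetrazole ring closure, 382 steps: +0.9 kcal/mol, 36%. Within 5 points of the median of this step's class: there lie eight of ten or more of its steps, and so much a next step of the class has to allow for; less far the more downhill that next step is. At the more reliable ωB97M-V/def2-TZVP the median reaction energy for the azide-tetrazole ring closure would be about -5 kcal/mol in place of +0.9 kcal/mol, so over half of the steps counted for it are downhill, not uphill.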